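Two bonds are the job in `c1cc(/[CH:5]=[CH:2]\[CH2:8][O:9][C:7]#[N:1])ccn1>>c1cc([C@@H:5]([N:1]=[C:7]=[O:9])[CH:2]=[CH2:8])ccn1`: N1-C5 has to be made and O9-C8 has to be broken. The starting material is an allyl cyanate. Its cyanate end is a chain of three atoms: the methylene carbon C8 carries O9, O9 carries C7, and C7 is triple-bonded to the terminal nitrogen N1. At the other end of the allyl part, C8 is joined to C2, and C2 is double-bonded to C5. C5 holds one hydrogen and a pyridine ring, attached through the ring carbon opposite the ring nitrogen. The ring and C8 stand on the same side of that double bond. At the transition state the reacting atoms N1, C7, O9, C8, C2 and C5 form a ring of six atoms. Along the way C2-C5 drops to a single bond, C8-C2 rises to a double bond, C7-O9 rises to a double bond and N1-C7 drops to a double bond. The product is an isocyanate with a new terminal vinyl group: C5 now bears hydrogen, the pyridine ring, N1 and C2, and it is a stereocentre as drawn.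

47 reactions that we have computed ourselves make up a card (a summary in numbers, counted over reactions of one class) of this reaction's class: each is, as drawn, a [3,3]-sigmatropic rearrangement of an allylic cyanate or thiocyanate to an isocyanate or isothiocyanate; they all start from an allyl cyanate. From member to member of the card the (Z) group on the end carbon of the allyl part of the cyanate changes; as drawn they differ in nothing else. Energies are electronic energies at ωB97M-V/def2-TZVP//B3LYP-D3(BJ)/def2-SVP in the gas phase; a barrier counts from the minimum at the reactant end of the path. From 13.8 kcal/mol to 21.0 kcal/mol run the middle eight tenths of the card's barriers; the median of all is 18.9 kcal/mol. The card checks itself: one member is left out and estimated by the median of the rest, and so each in turn; the mean miss is 1.7 kcal/mol, and for 70% of the members the estimate comes within two kcal/mol. The card's estimate for this reaction, made without it, comes to 18.9 kcal/mol. For this reaction the calculation gives a barrier of 20.1 kcal/mol. Held against the range that eight in ten of the card's barriers fill, this barrier lies inside it. By 1.2 kcal/mol the estimate is too low: a miss smaller than the card's mean error, 1.7 kcal/mol. At the saddle point, for N1-C5 the card's middle eight tenths run from 2.42 Å to 2.66 Å, the card's estimate is 2.52 Å, the calculated length 2.51 Å; for O9-C8 the card's middle eight tenths run from 2.02 Å to 2.08 Å, the card's estimate is 2.04 Å, the calculated length 2.04 Å.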